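`N#Cc1cccc([C:1]2=[CH:10][CH:7]=[CH:8][CH2:5][S:2](=O)(=O)[CH2:4]2)c1`

The sulfur S2 of `N#Cc1cccc([C:1]2=[CH:10][CH:7]=[CH:8][CH2:5][S:2](=O)(=O)[CH2:4]2)c1` carries two oxygens and has a methylene carbon on each side, C4 and C5, and all three stand in a seven-membered ring. C4 is joined to C1, which bears the benzene ring with its cyano group. C5 is joined to C8, which bears a hydrogen. The ring also holds two double bonds, C10-C1 and C8-C7, linked through C7-C10.

Drawn in full, the step is `N#Cc1cccc([C:1]2=[CH:10][CH:7]=[CH:8][CH2:5][S:2](=O)(=O)[CH2:4]2)c1>>N#Cc1cccc([C:1](/[CH:10]=[CH:7]\[CH:8]=[CH2:5])=[CH2:4])c1.O=[S:2]=O`. Which bonds change? C5-S2 and C4-S2 break, and sulfur dioxide leaves. C1-C4, C7-C10 and C5-C8 each rise to a double bond, while C10-C1 and C8-C7 each drop to a single bond.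

As drawn, from left to right, this step is a cheletropic loss of sulfur dioxide from a 2,7-dihydrothiepine 1,1-dioxide to a hexa-1,3,5-triene whose middle double bond is cis along the chain.

How high is the barrier of this saddle point, and what does that one word cover? From which point is it counted? How far does the level of theory move it? Does a continuum medium move it?

Barriers are counted from the reactant at its lowest located minimum; unless something else is named they are given in electronic energy, in the gas phase, at ωB97M-V/def2-TZVP//B3LYP-D3(BJ)/def2-SVP. For this saddle point the calculation arrives at a barrier in electronic energy above the reactant at its lowest located minimum at ωB97M-V/def2-TZVP//B3LYP-D3(BJ)/def2-SVP in the gas phase that comes to 38.2 kcal/mol.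

Where else can the count start? The reactant is one molecule. The path itself offers another starting point, its end on the reactant side. Counted from there, the saddle point stands at a barrier in electronic energy above the minimum at the reactant end of the path at ωB97M-V/def2-TZVP//B3LYP-D3(BJ)/def2-SVP in the gas phase that comes to 38.2 kcal/mol.

What do other levels make of the same geometries? With the saddle point and the minima on both sides kept as optimised at B3LYP-D3(BJ)/def2-SVP, the barrier in electronic energy above the reactant at its lowest located minimum in the gas phase comes to 21.3 kcal/mol at B3LYP-D3(BJ)/def2-SVP, 35.7 kcal/mol at M06-2X/def2-TZVP, 31.9 kcal/mol at ωB97X-D/def2-SVP and 38.2 kcal/mol at ωB97M-V/def2-TZVP. The level of the geometry serves as the reference for two shifts. Going from B3LYP-D3(BJ)/def2-SVP to M06-2X/def2-TZVP//B3LYP-D3(BJ)/def2-SVP, in electronic energy in the gas phase, raises the barrier, counted from the reactant at its lowest located minimum, by 14.4 kcal/mol. Going from B3LYP-D3(BJ)/def2-SVP to ωB97X-D/def2-SVP//B3LYP-D3(BJ)/def2-SVP, in electronic energy in the gas phase, raises the barrier, counted from the reactant at its lowest located minimum, by 10.6 kcal/mol.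

The continuum media come last, each under two models. Going from the gas phase to a conductor-like polarizable continuum model of acetonitrile at B3LYP-D3(BJ)/def2-SVP, in electronic energy, moves the barrier, counted from the reactant at its lowest located minimum, by 0.8 kcal/mol, which counts as about the same, and going from the gas phase to the SMD (solvation model based on density) continuum model of acetonitrile at B3LYP-D3(BJ)/def2-SVP, in electronic energy, moves the barrier, counted from the reactant at its lowest located minimum, by 0.9 kcal/mol, which counts as about the same. Going from the gas phase to a conductor-like polarizable continuum model of toluene at B3LYP-D3(BJ)/def2-SVP, in electronic energy, moves the barrier, counted from the reactant at its lowest located minimum, by 0.5 kcal/mol, which counts as about the same, and going from the gas phase to the SMD (solvation model based on density) continuum model of toluene at B3LYP-D3(BJ)/def2-SVP, in electronic energy, moves the barrier, counted from the reactant at its lowest located minimum, by 0.5 kcal/mol, which counts as about the same.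

Where does the step lead? The step has a reaction energy in electronic energy between the minima at the two ends of the path at B3LYP-D3(BJ)/def2-SVP in the gas phase that comes to 12.3 kcal/mol. It also has a reaction energy in electronic energy between the minima at the two ends of the path at ωB97M-V/def2-TZVP//B3LYP-D3(BJ)/def2-SVP in the gas phase that comes to 22.0 kcal/mol.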